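`C/[N:2]=[C:8](\N)[C:6](C)=[C:1](C)C`

I read the groups off the drawing before anything else. N2 carries a methyl group and is double-bonded to C8. C8 carries an amino group. C8 is joined to C6, and C6 carries a methyl group. C6 is double-bonded to C1, and C1 carries two methyl groups. So both ends of the chain, N2 and C1, are substituted.

I write the step down: `C/[N:2]=[C:8](\N)[C:6](C)=[C:1](C)C>>C[N:2]1[C:1](C)(C)[C:6](C)=[C:8]1N`.

The product is a four-membered ring made of N2, C1, C6 and C8. That settles the bookkeeping. C1-N2 forms. C6-C1 drops to a single bond. C8-C6 rises to a double bond. C8-N2 drops to a single bond. Nothing breaks. I commit to that list before I touch any energy.

What should I look for along the path? The forecaster pictured a conrotatory twisting of the two chain ends toward each other. It expected no intermediate and no hidden second phase, so the path should run in one stage. The forecaster reasoned that closure would give up the conjugation of the chain and would build a four-membered ring. It expected the step to be uphill, so the saddle point should resemble the product and be late. The forecaster argued that the saddle point would have to pay for the twisting and for the incipient ring. It judged that the methyl groups on C1 and C6 would roughly cancel in their effect. The forecaster thought the amino group on C8 would help reactant and product alike. It guessed a figure for the height from those costs.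

Now I need the terms for the numbers. Energies are given in electronic energy at B3LYP-D3(BJ)/def2-SVP in the gas phase, unless something else is named, and a barrier is counted from the minimum at the reactant end of the path. Also, the bond orders are of Wiberg's kind, in the IAO basis.

Concerning the shape of the path, the blind forecast that the path would run in one stage holds: the path runs in one stage.

I pick a point near the start of the stretch. What I look at there is the distance between C1 and N2. At 1% of the stretch of the path in which the bonds change the electronic energy at B3LYP-D3(BJ)/def2-SVP in the gas phase is 24.4 kcal/mol above the minimum at the reactant end of the path, with C1-N2 at 2.52 Å (bond order 0.09).

Where on the stretch does the top sit? The transition state lies at 58% of the stretch of the path in which the bonds change. And what does the new bond look like up there? At 58% of the stretch of the path in which the bonds change the electronic energy at B3LYP-D3(BJ)/def2-SVP in the gas phase is 41.4 kcal/mol above the minimum at the reactant end of the path, with C1-N2 at 2.08 Å (bond order 0.48).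

How high is the saddle point, then? The calculation puts it at a barrier of 41.4 kcal/mol in electronic energy above the minimum at the reactant end of the path at B3LYP-D3(BJ)/def2-SVP in the gas phase. Beside it stands a barrier of 43.3 kcal/mol in electronic energy above the minimum at the reactant end of the path at ωB97M-V/def2-TZVP//B3LYP-D3(BJ)/def2-SVP in the gas phase. On the height, the blind forecast of 42.0 kcal/mol for the barrier in electronic energy above the minimum at the reactant end of the path at B3LYP-D3(BJ)/def2-SVP in the gas phase lies 0.6 kcal/mol over the calculated value and counts as a hit.

Next I ask how far the closure has come at the saddle point. C1-N2 is half changed at 58% of the stretch of the path in which the bonds change. The blind forecast that the transition state would be late does not hold: judged by how far the bond changes have come, the transition state is central.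

Now the far side of the top. I keep my eye on the same pair of atoms, C1 and N2. At 74% of the stretch of the path in which the bonds change the electronic energy at B3LYP-D3(BJ)/def2-SVP in the gas phase is 38.0 kcal/mol above the minimum at the reactant end of the path, with C1-N2 at 1.88 Å (bond order 0.69). The point at 74% of that stretch is not the path's end: its energy stands 22.4 kcal/mol above the minimum at the product end of the path. The calculation gives a reaction energy of 15.6 kcal/mol in electronic energy between the minima at the two ends of the path at B3LYP-D3(BJ)/def2-SVP in the gas phase.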